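The question is which bonds change in the step `O=Cc1cccc(-[c:3]2[n:7][s:5][c:6](=O)[o:8]2)c1>>O=Cc1cccc([C:3]#[N+:7][S-:5])c1.O=[C:6]=[O:8]` and how high its barrier stands.

Two bonds have to break, C3-O8 and S5-C6, and the drawn structures show no new bond between atoms that were apart. The other two changes are changes of bond order at atoms that stay joined. C6-O8 rises to a double bond. C3-N7 is a ring bond in the reactant and is drawn as a triple bond in the product.

Now the reactant in detail. Its five-membered ring runs C3, N7, S5, C6, O8 and back to C3. C3 carries an aryl ring, and that aryl ring carries an aldehyde group meta to C3. C6 carries a carbonyl oxygen outside the ring and stands between S5 and O8.

Follow the atoms into the products. With C3-O8 and S5-C6 broken, the ring is open at two places and falls into two fragments. One fragment holds C6, O8 and the carbonyl oxygen, and this is carbon dioxide. The other holds C3, N7 and S5 as a chain on the aryl ring, and this is a nitrile sulfide, drawn with a formal positive charge on N7 and a formal negative charge on S5. N7 and S5 remain bonded to each other throughout. The aldehyde group and the aryl ring are carried along, and none of their bonds stands among those that change. One molecule has become two.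

What remains to be answered is the height of the barrier for this fragmentation.

No structure was relaxed in a solvent: each number there rests on single points at the gas-phase geometries and is set against the gas phase; energies are electronic, at B3LYP-D3(BJ)/def2-SVP, the barrier counted from the minimum at the reactant end of the path; 0.5 kcal/mol or less counts as about the same.

The calculation gives a barrier of 34.5 kcal/mol in the gas phase for this fragmentation.

For acetonitrile, the conductor-like model lowers the barrier by 1.0 kcal/mol; SMD lowers it by 1.6 kcal/mol.

For toluene, the conductor-like model lowers the barrier by 0.5 kcal/mol; SMD lowers it by 0.9 kcal/mol: the first counts as about the same as in the gas phase.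

Acetonitrile and toluene leave the barrier about where the other does, 0.5 kcal/mol apart, both in the conductor-like model.

The charges are IAO charges.

The labelled atoms are C3, N7, S5, C6 and O8, the atoms of the ring as drawn, where C3-O8 and S5-C6 break, C6-O8 rises to a double bond and C3-N7 is drawn as a triple bond in the product.

Signs aside, the labelled atoms bear 0.22 e less charge at the transition state than at the reactant end of the path.

Take 100 steps computed alike whose labelled atoms bear over 0.10 e less charge, signs aside, at the transition state: acetonitrile in the conductor-like model lowers the barrier in 31 of them, leaves it about the same in 36 and raises it in 33; this step is among the 31 with the lower barrier; in SMD acetonitrile lowers this step's barrier. With the geometries unchanged, a better level, ωB97M-V/def2-TZVP, gives this step a gas-phase barrier of 42.4 kcal/mol.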